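`C[Si:3](C)(C)[C@@H:7]1[CH:8]=[CH:9][CH:2]=[C:6]1c1ccco1>>C[Si:3](C)(C)[C:6]1(c2ccco2)[CH:7]=[CH:8][CH:9]=[CH:2]1`

`C[Si:3](C)(C)[C@@H:7]1[CH:8]=[CH:9][CH:2]=[C:6]1C1CC1>>C[Si:3](C)(C)[C:6]1(C2CC2)[CH:7]=[CH:8][CH:9]=[CH:2]1`

One class holds both reactions shown: taken from left to right as drawn, either one is a [1,5]-sigmatropic shift of a silyl group around a cyclopentadiene ring.

Same in both reactions: a trimethylsilyl group and a ring of five carbons, on each side of the arrow. On the left-hand side of the 2-furyl member, ring carbon C7 carries the silicon and a hydrogen, and the 2-furyl group stands on C6, a doubly bonded ring carbon. On its right-hand side, C6 carries the silicon and the 2-furyl group, and C7 is a doubly bonded ring carbon with its hydrogen. The cyclopropyl member has the same left-hand and right-hand arrangement around the ring. In both, the right-hand side has the new bond Si3-C6, and Si3-C7 is lost. C7-C8 and C2-C9 each rise to a double bond; C6-C2 and C9-C8 each drop to a single bond. The one changed group is the substituent on C6. In the 2-furyl member it is a five-membered ring with one oxygen, joined through the carbon next to that oxygen; in the cyclopropyl member it is a three-membered carbon ring. On both sides it sits directly on C6, an atom whose bonds change. On the left-hand side it is also next to C7, and on the right-hand side it shares C6 with the silicon.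

The reaction energies compared are electronic ones, for the gas phase; lower means more negative or less positive, and a lower member is named only where the two differ by more than 1.0 kcal/mol; at neither level is a structure relaxed again: reactants and products stand as optimised at B3LYP-D3(BJ)/def2-SVP; for both members the reaction energy is taken between the reactant and the product, each at its lowest located minimum, right-hand side less left-hand side.

The reaction energies at B3LYP-D3(BJ)/def2-SVP are 7.5 kcal/mol (the 2-furyl member) and 4.5 kcal/mol (the cyclopropyl member), so that the cyclopropyl member lies 3.0 kcal/mol lower.

At B3LYP-D3(BJ)/def2-TZVP the reaction energy of the 2-furyl member is 7.6 kcal/mol and that of the cyclopropyl member 4.6 kcal/mol, so that the cyclopropyl member lies 3.0 kcal/mol lower.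

On paper, the cyclopropyl member's reaction forwards and the 2-furyl member's backwards add up to an exchange, whose energy is the cyclopropyl member's reaction energy less the 2-furyl member's.

From B3LYP-D3(BJ)/def2-SVP to B3LYP-D3(BJ)/def2-TZVP, +0.1 kcal/mol is the shift of the 2-furyl member's reaction energy and +0.1 kcal/mol that of the cyclopropyl member's: the difference stays at -3.0 kcal/mol, the same to the tenth.

The count for this class covers 132 pairs built from 107 reactions: one reaction energy shifts by 0.4 kcal/mol and a pair's difference by 0.4 kcal/mol (median sizes); in eight pairs out of ten the difference changes by 0.8 kcal/mol at most; 112 pairs can be ranked at B3LYP-D3(BJ)/def2-SVP, and at B3LYP-D3(BJ)/def2-TZVP the ranking is unchanged in 101, reversed in none and lost, as too close, in 11; that count includes this pair.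

If the pair is a new one of this class, the difference at B3LYP-D3(BJ)/def2-SVP serves as the estimate at B3LYP-D3(BJ)/def2-TZVP, to within 0.8 kcal/mol eight times out of ten; in 101 of the 112 ranked pairs the lower member stays the same; here the difference is no steadier than a single reaction energy, whose median shift is 0.4 kcal/mol against 0.4 kcal/mol; the 0.8 kcal/mol reflects how the differences scatter, not how accurate either level is.

The rule holds exactly here: the difference is the same to the tenth at both settings; at B3LYP-D3(BJ)/def2-SVP as at B3LYP-D3(BJ)/def2-TZVP, the lower reaction energy belongs to the cyclopropyl member.

How often such an estimate holds was counted on some computed cases of the class; for further cases it may hold less often.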